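`O=[C:1]=[CH:2]Cl.CC(C(C)C)=[C:5]=[O:3]`

Chlorine and one hydrogen sit on C2, next to C1, and a methyl group and an isopropyl group sit on the carbon next to C5, in the reaction `O=[C:1]=[CH:2]Cl.CC(C(C)C)=[C:5]=[O:3]>>C/C(C(C)C)=[C:5]1\[C@H:2](Cl)[C:1](=O)[O:3]1`. As drawn, from left to right, this step is a [2+2] cycloaddition of two ketenes to a 4-alkylidene beta-lactone (the diketene type). The left-hand molecule, `O=[C:1]=[CH:2]Cl`, is chloroketene. Its C1 is the central ketene carbon, doubly bonded to C2 and to an unlabelled oxygen, and its C2 is the terminal carbon, bearing the chlorine and the hydrogen. The right-hand molecule, `CC(C(C)C)=[C:5]=[O:3]`, is a dialkyl ketene. Its C5 is the central ketene carbon, doubly bonded to O3 and to the carbon that carries the methyl and isopropyl groups, and O3 is the ketene oxygen. Each molecule has two cumulated double bonds, and neither has a ring. C2-C5 forms, joining the chlorine-bearing terminal carbon of chloroketene to the central carbon of the other ketene. C1-O3 forms, joining the central carbon of chloroketene to the oxygen of the other ketene. In the same step, C2-C1 drops to a single bond and C5-O3 drops to a single bond. Two bonds form and none breaks. The double bond from C5 to the carbon bearing the methyl and isopropyl groups and the double bond from C1 to its unlabelled oxygen stand on both sides of the arrow. The product, `C/C(=[C:5]1/[O:3][C:1](=O)[C@H:2]1Cl)C(C)C`, has a new four-membered ring of C1, C2, C5 and O3, with O3 as the ring oxygen between C1 and C5. C1 is now a lactone carbonyl carbon, and C5 carries the exocyclic double bond. C2 now bears chlorine, hydrogen, C1 and C5, and it is drawn as a stereocentre of one configuration. Both barriers count from the separated molecules, at B3LYP-D3(BJ)/def2-SVP in the gas phase, with geometries and harmonic frequencies of that level; in this class two molecules meet at the saddle point. Zero-point energy is what a molecule's vibrations keep at absolute zero; a barrier takes in its change from starting point to saddle point. This reaction's barrier: 17.0 kcal/mol in electronic energy, 17.9 kcal/mol with zero-point energy; the correction is +0.9 kcal/mol. Over 272 counted reactions of the class: a median of +1.3 kcal/mol, +0.8 kcal/mol to +1.9 kcal/mol for four in five. For a further reaction of the class: its electronic barrier plus 1.3 kcal/mol, margin 0.6 kcal/mol: enough in at least four of five counted reactions. This reaction's own sum, 18.3 kcal/mol, misses the computed 17.9 kcal/mol by 0.4 kcal/mol: inside the margin.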